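Which groups sit on or next to the reacting atoms? The reaction as drawn is `C[C:3]1=[CH:7][CH:8]=[C:12](C(F)(F)F)[CH2:5][CH2:10]1.[CH:2]#[CH:11]>>C[c:3]1[cH:7][cH:8][c:12](C(F)(F)F)[cH:5][cH:10]1.[CH2:2]=[CH2:11]`. The diene `C[C:3]1=[CH:7][CH:8]=[C:12](C(F)(F)F)[CH2:5][CH2:10]1` is a ring of six carbons in which C5 and C10, bonded to each other, are the two methylene carbons. H5 is one of the two hydrogens on C5, and H10 is one of the two on C10. C12, the ring neighbour of C5, bears the trifluoromethyl group. C3, the ring neighbour of C10, bears the methyl group. The alkyne `[CH:2]#[CH:11]` carries one hydrogen on each of C2 and C11.

The step drawn here, read from left to right, is a transfer of two hydrogens from a cyclohexadiene to an alkyne, drawn as one step.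

Which bonds change at the hydrogens? The bonds H5-C5 and C10-H10 break, and the new bonds H5-C2 and H10-C11 form. C2-C11 drops from a triple to a double bond.

Which bonds change in the ring? The diene has its double bonds at C3-C7 and C8-C12, and both lose double-bond character. C5-C10, C5-C12, C10-C3 and C7-C8, single as drawn, gain double-bond character.

What is new in the products? The ring of `C[c:3]1[cH:7][cH:8][c:12](C(F)(F)F)[cH:5][cH:10]1` is a benzene ring, with one hydrogen left on each of C5 and C10. The second product, `[CH2:2]=[CH2:11]`, is ethene, with the former H5 on C2 and the former H10 on C11.

In this class two molecules meet at the saddle point; level, geometries and harmonic frequencies: B3LYP-D3(BJ)/def2-SVP; ideal gases, 298.15 K, 1 atm each; barriers count from the separated molecules. Three terms lead from the electronic barrier to the free energy of activation: zero-point energy, thermal enthalpy, and minus the temperature times the entropy, each as a change. In electronic energy the barrier is 22.3 kcal/mol, in free energy 29.4 kcal/mol: this step's correction comes to +7.1 kcal/mol. By itself the entropy term is +10.8 kcal/mol: two molecules that moved freely are one unit at the saddle point, and that motion is now vibration. Four in five corrections among 46 counted steps of this class fall between +7.1 kcal/mol and +9.1 kcal/mol; the median is +7.6 kcal/mol; the step told here lies at the lower end of that range. A margin of 1.5 kcal/mol around the electronic barrier plus 7.6 kcal/mol took in at least four in five of these steps: keep it for a further step. 22.3 kcal/mol plus 7.6 kcal/mol makes 29.9 kcal/mol; computed: 29.4 kcal/mol; the gap, 0.5 kcal/mol, lies inside the margin. With the geometries unchanged, a better level, ωB97M-V/def2-TZVP, gives this step an electronic barrier of 33.2 kcal/mol.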